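I start with what sits on the reacting atoms. The reaction as drawn is `C=C/[CH:6]=[N+:7](/C)[O-:3].CCOC[C:5]#[CH:8]>>C=C[C@H:6]1[N:7](C)[O:3][C:5](COCC)=[CH:8]1`. C6 carries a vinyl group and one hydrogen, and it is double-bonded to N7. N7 carries a methyl group and a formal positive charge. O3 is bonded to N7 and carries a formal negative charge. On the other partner, C8 is the alkyne end with its hydrogen. C5 carries the ethoxymethyl group.

The step drawn here, read from left to right, is a 1,3-dipolar cycloaddition of a nitrone to an alkyne.

Two bonds form, C6-C8 and O3-C5. C6-N7 drops to a single bond. C8-C5 drops to a double bond. The product holds a ring of five atoms.

Now the expectations from the structures. The forecaster reasoned that the vinyl group on C6 would stabilize the nitrone through conjugation and raise the barrier a little. It judged the alkyne to be only weakly activated by its ether. The forecaster reasoned that neither partner had a strong withdrawing group to narrow the orbital gap. It expected a barrier above those of electron-poor alkenes for that reason. The forecaster reasoned that the alkyne would give up a weak second pi bond as two sigma bonds formed. It expected the step to run downhill. It expected the lost vinyl conjugation at C6 and the weak nitrogen-oxygen bond to temper that gain.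

How high is the climb? Energies are given in electronic energy at ωB97M-V/def2-TZVP//B3LYP-D3(BJ)/def2-SVP in the gas phase and a barrier is counted from the separated molecules, unless something else is named. The calculation gives a barrier of 12.7 kcal/mol above the separated molecules, in electronic energy at ωB97M-V/def2-TZVP//B3LYP-D3(BJ)/def2-SVP in the gas phase. As for the height of this climb, the blind forecast of 19.0 kcal/mol for the barrier in electronic energy above the separated molecules at ωB97M-V/def2-TZVP//B3LYP-D3(BJ)/def2-SVP in the gas phase came out 6.3 kcal/mol too high.

Where do I start the count? I also read a barrier of 18.1 kcal/mol above the complex of the two partners, in electronic energy at ωB97M-V/def2-TZVP//B3LYP-D3(BJ)/def2-SVP in the gas phase. Counted from the complex of the two partners the barrier in electronic energy at B3LYP-D3(BJ)/def2-SVP in the gas phase is 7.1 kcal/mol higher than counted from the separated molecules. The depth of the complex is no sharp number here: in a double-zeta basis close partners borrow each other's basis functions, and that lowers both the complex and the transition state by a few kcal/mol against the separated molecules.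

I move on now. I keep the geometries and change the level of theory. On the geometries optimised at B3LYP-D3(BJ)/def2-SVP, the saddle point's and those of the minima on both sides, the barrier in electronic energy above the separated molecules in the gas phase comes to 9.0 kcal/mol at B3LYP-D3(BJ)/def2-SVP, 13.9 kcal/mol at B3LYP-D3(BJ)/def2-TZVP, 9.7 kcal/mol at M06-2X/6-31G(d), 11.1 kcal/mol at ωB97X-D/def2-SVP and 12.7 kcal/mol at ωB97M-V/def2-TZVP. Next I set each against the geometry's own level. With B3LYP-D3(BJ)/def2-SVP as the reference, ωB97X-D/def2-SVP//B3LYP-D3(BJ)/def2-SVP gives a barrier, counted from the separated molecules, that is 2.1 kcal/mol higher, in electronic energy in the gas phase. With B3LYP-D3(BJ)/def2-SVP as the reference, B3LYP-D3(BJ)/def2-TZVP//B3LYP-D3(BJ)/def2-SVP gives a barrier, counted from the separated molecules, that is 4.9 kcal/mol higher, in electronic energy in the gas phase. With B3LYP-D3(BJ)/def2-SVP as the reference, M06-2X/6-31G(d)//B3LYP-D3(BJ)/def2-SVP moves the barrier, counted from the separated molecules, by no more than 0.7 kcal/mol, in electronic energy in the gas phase: the two values count as about the same.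

Continuum media come last. I take the two models of one medium. At B3LYP-D3(BJ)/def2-SVP, in electronic energy, a conductor-like polarizable continuum model of toluene in place of the gas phase raises the barrier, counted from the separated molecules, by 2.2 kcal/mol. At B3LYP-D3(BJ)/def2-SVP, in electronic energy, the SMD (solvation model based on density) continuum model of toluene in place of the gas phase raises the barrier, counted from the separated molecules, by 2.1 kcal/mol. I take the other medium next. At B3LYP-D3(BJ)/def2-SVP, in electronic energy, a conductor-like polarizable continuum model of acetonitrile in place of the gas phase raises the barrier, counted from the separated molecules, by 4.0 kcal/mol. At B3LYP-D3(BJ)/def2-SVP, in electronic energy, the SMD (solvation model based on density) continuum model of acetonitrile in place of the gas phase raises the barrier, counted from the separated molecules, by 3.4 kcal/mol.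

Where does the step lead? The calculation ends the path with a reaction energy that comes to -41.9 kcal/mol between the minima at the two ends of the path, in electronic energy at ωB97M-V/def2-TZVP//B3LYP-D3(BJ)/def2-SVP in the gas phase. The same path shows a reaction energy that comes to -37.2 kcal/mol between the minima at the two ends of the path, in electronic energy at B3LYP-D3(BJ)/def2-SVP in the gas phase. The separate molecules give a reaction energy that comes to -47.4 kcal/mol between the separate, relaxed molecules of the two sides, in electronic energy at ωB97M-V/def2-TZVP//B3LYP-D3(BJ)/def2-SVP in the gas phase. Concerning this end point, the blind forecast of -38.0 kcal/mol for the reaction energy in electronic energy between the separate, relaxed molecules of the two sides at ωB97M-V/def2-TZVP//B3LYP-D3(BJ)/def2-SVP in the gas phase came out 9.4 kcal/mol too high.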